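`COC(=O)C[N-:5]/[N+:1](C)=[N:3]/C.[CH:6]#[CH:2]`

In the first reactant, N5 carries a formal negative charge and a methylene group bearing the methyl ester. The middle nitrogen N1 carries a formal positive charge and a methyl group, and N3 at the other end carries a methyl group as well. Each alkyne carbon of the partner, C6 and C2, bears one hydrogen and no other group. The reaction as drawn is `COC(=O)C[N-:5]/[N+:1](C)=[N:3]/C.[CH:6]#[CH:2]>>COC(=O)C[N:5]1[N:1](C)[N:3](C)[CH:6]=[CH:2]1`. As drawn, from left to right, this step is a 1,3-dipolar cycloaddition of an azimine to an alkyne. Two bonds form, N3-C6 and N5-C2. The product ring holds five atoms: N5, N1, N3, C6 and C2. N3-N1 drops to a single bond, and C6-C2 is a double bond in the product.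

The forecaster reasoned that the azimine would donate from a high-lying filled orbital into the empty orbital of the unactivated alkyne. The methyl groups on N1 and N3 should help by pushing that orbital up. The ester-bearing methylene on N5 should slightly weaken the donor strength of that nitrogen. Bending both alkyne hydrogens out of line should cost distortion energy. For the overall change, the forecaster reasoned that two pi bonds would give way to two nitrogen-carbon sigma bonds. The charge-separated dipole should also be neutralised. The forecaster concluded that both changes would release energy.

What follows is electronic energy at ωB97M-V/def2-TZVP on geometries from B3LYP-D3(BJ)/def2-SVP in the gas phase wherever nothing else is named, with each barrier counted from the separated molecules. For the saddle point of this step, the calculation finds a barrier in electronic energy above the separated molecules at ωB97M-V/def2-TZVP//B3LYP-D3(BJ)/def2-SVP in the gas phase that comes to 26.9 kcal/mol. The blind forecast of 17.0 kcal/mol for the barrier in electronic energy above the separated molecules at ωB97M-V/def2-TZVP//B3LYP-D3(BJ)/def2-SVP in the gas phase came out 9.9 kcal/mol too low. The first correction brings a barrier in electronic energy with zero-point energy above the separated molecules at ωB97M-V/def2-TZVP//B3LYP-D3(BJ)/def2-SVP in the gas phase that comes to 28.0 kcal/mol. Next comes a barrier in enthalpy above the separated molecules at ωB97M-V/def2-TZVP//B3LYP-D3(BJ)/def2-SVP in the gas phase that comes to 27.1 kcal/mol.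

The free energy of activation is the difference in Gibbs free energy between the saddle point and the separated reactants, at a chosen temperature and standard state. The harmonic treatment yields a barrier in free energy (harmonic, 1 atm) above the separated molecules at ωB97M-V/def2-TZVP//B3LYP-D3(BJ)/def2-SVP in the gas phase that comes to 38.1 kcal/mol. Going from electronic energy to free energy (harmonic, 1 atm) at B3LYP-D3(BJ)/def2-SVP in the gas phase raises the barrier, counted from the separated molecules, by 11.2 kcal/mol. A different handling of the low modes brings a barrier in free energy (low modes after Grimme, 1 atm) above the separated molecules at ωB97M-V/def2-TZVP//B3LYP-D3(BJ)/def2-SVP in the gas phase that comes to 38.4 kcal/mol. A change of standard state leads to a barrier in free energy (harmonic, 1 M) above the separated molecules at ωB97M-V/def2-TZVP//B3LYP-D3(BJ)/def2-SVP in the gas phase that comes to 36.2 kcal/mol. Both changes applied at once lead to a barrier in free energy (low modes after Grimme, 1 M) above the separated molecules at ωB97M-V/def2-TZVP//B3LYP-D3(BJ)/def2-SVP in the gas phase that comes to 36.5 kcal/mol.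

The step leads to a stable ring. The path has a reaction energy in electronic energy between the minima at the two ends of the path at ωB97M-V/def2-TZVP//B3LYP-D3(BJ)/def2-SVP in the gas phase that comes to -49.0 kcal/mol. The geometry method gives a reaction energy in electronic energy between the minima at the two ends of the path at B3LYP-D3(BJ)/def2-SVP in the gas phase that comes to -47.1 kcal/mol. The step shows a reaction energy in electronic energy between the separate, relaxed molecules of the two sides at ωB97M-V/def2-TZVP//B3LYP-D3(BJ)/def2-SVP in the gas phase that comes to -52.3 kcal/mol. The blind forecast of -55.0 kcal/mol for the reaction energy in electronic energy between the separate, relaxed molecules of the two sides at ωB97M-V/def2-TZVP//B3LYP-D3(BJ)/def2-SVP in the gas phase came out 2.7 kcal/mol too low.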